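`CC(C)C[C:2](=[S:7])[O:5][c:3]1ccccc1`

Trust nothing yet, not even the drawing, and read it atom by atom. C2 carries an isobutyl chain, a double bond to S7 and a single bond to O5. O5 in turn carries the phenyl ring, joined through its ring carbon C3. S7 has no other neighbour on the left side. The two sides read `CC(C)C[C:2](=[S:7])[O:5][c:3]1ccccc1>>CC(C)C[C:2]([S:7][c:3]1ccccc1)=[O:5]`. The step drawn here, read from left to right, is a 1,3 shift of an aryl group from oxygen to sulfur in O-aryl thiono compounds.

The drawing does settle a few things. On the right, C3 stands on S7, and C2 keeps its isobutyl chain. So C3-S7 forms and C3-O5 breaks. O5-C2 rises to a double bond and C2-S7 drops to a single bond. The ring stays whole as drawn. What the drawing leaves open is the height of the path and the place of the transition state on it. Both need a yardstick before anyone quotes a figure. For the figures here, unless something else is named, an energy here is an electronic energy at B3LYP-D3(BJ)/def2-SVP in the gas phase and a barrier is counted from the minimum at the reactant end of the path. Likewise, by bond order is meant the Wiberg bond order in the IAO basis.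

Now test the drawing against the calculation, atom by atom. What separates C3 from S7, and what holds C3 to O5, at the opening of the stretch in which the bonds change? In the calculation, 2% into the stretch of the path in which the bonds change, the electronic energy at B3LYP-D3(BJ)/def2-SVP in the gas phase stands at 16.2 kcal/mol above the minimum at the reactant end of the path; C3-S7 is 2.59 Å long (bond order 0.06), C3-O5 is 1.46 Å long (0.90).

The path has a single stage. How high is the barrier on that path, and what does a second functional make of it? The calculation gives a barrier of 41.6 kcal/mol at B3LYP-D3(BJ)/def2-SVP in the gas phase, in electronic energy, above the minimum at the reactant end of the path. Next to it stands a barrier of 43.6 kcal/mol at ωB97M-V/def2-TZVP//B3LYP-D3(BJ)/def2-SVP in the gas phase, in electronic energy, above the minimum at the reactant end of the path.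

A height says nothing yet about position. Where on the stretch does the transition state lie? In the calculation, the transition state comes at 49% of the stretch of the path in which the bonds change. And is that place early, central or late when the bonds themselves are asked? Early or late is judged here by the bond orders: on average the two forming and breaking bonds have come 53% of their way at the transition state (early under 40%, late over 60%), which makes it central; the place on the way, in per cent of the stretch, is a second measure.

Look again at the three atoms C3, O5 and S7. How long are C3-S7 and C3-O5 at the next point, and what bond orders do they carry there? 50% into the stretch of the path in which the bonds change, the electronic energy at B3LYP-D3(BJ)/def2-SVP in the gas phase stands at 41.5 kcal/mol above the minimum at the reactant end of the path; C3-S7 is 2.29 Å long (bond order 0.55), C3-O5 is 1.89 Å long (0.41).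

Note that the point at 50% of that stretch is not the path's end: its energy stands 51.9 kcal/mol above the minimum at the product end of the path. The path as a whole has a -10.4 kcal/mol reaction energy at B3LYP-D3(BJ)/def2-SVP in the gas phase, in electronic energy, between the minima at the two ends of the path.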